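At the outset only the drawn structures are on view. The forecaster had those, the bonds that change, the level and the medium, and no computed number: no energy, no length and no bond order of the saddle point. The reaction as drawn is `C[Se][C@H]1C[C@@H:8]2[CH:1]=[CH:2][C@H:6]1[N:7]=[N:5]2>>C[Se][C@H]1C[CH:8]=[CH:1][CH:2]=[CH:6]1.[N:5]#[N:7]`. As drawn, from left to right, this step is a retro-Diels-Alder loss of dinitrogen from the bridged adduct of an azine and an alkene or allene.

In the reactant, C8 and C6 are the two bridgeheads of a bicyclic cage. Three bridges join them: the azo unit N5-N7, the two-carbon alkene bridge C1-C2, and a saturated two-carbon bridge whose carbon next to C6 carries the methylseleno group. Two bonds break, C8-N5 and N7-C6. The azo unit leaves as dinitrogen, and N5-N7 ends as a triple bond. C8-C1 and C6-C2 rise to double bonds, while C2-C1 drops to a single bond. What stays behind is a six-membered carbon ring that carries the methylseleno group.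

From these structures the forecaster reasoned that the very strong triple bond of dinitrogen would make the step strongly exothermic. It reasoned that the opening of the rigid cage into a nearly planar ring would bring further relief. Both features should keep the barrier low and should push the transition state toward the reactant side. The forecaster concluded that the transition state would be early. The two carbon-nitrogen bonds were expected to be stretched only moderately at that point. The forecaster assumed that the well-aligned orbitals of the rigid cage would also ease the climb.

The calculation takes up these points one at a time. By bond order is meant the Wiberg bond order in the IAO basis, by charge the IAO charge, at B3LYP-D3(BJ)/def2-SVP. The first matter is the stretch of the two breaking bonds at the saddle point. One carbon-nitrogen bond runs from C8-N5 at 1.52 Å at the reactant end of the path to C8-N5 at 1.82 Å at the transition state; the forecast of 1.96 Å for C8-N5 came out 0.14 Å too long, which counts as a hit. The opposite one runs from N7-C6 at 1.52 Å at the reactant end of the path to N7-C6 at 1.82 Å at the transition state. The forecast of 2.02 Å for N7-C6 came out 0.20 Å too long.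

Next comes the electronic side of the same structure, where bond orders say how far each change has gone. The bond order of C8-N5 at the transition state, 0.59, and that of N7-C6, 0.60, are about the same. The carbon frame around them shows a bond order of 1.24 for C8-C1 at the transition state and a bond order of 1.24 for C6-C2, beside a bond order of 1.60 for C2-C1. The departing nitrogen pair carries a bond order of 2.32 for N5-N7. Along the path the bonds change in one stage, and along the path C8-N5 and N7-C6 change together. As a measure of position on the path, the two breaking bonds have made 36% of their change in bond order on average at the transition state. The structure has a synchronicity of 1.00 at the transition state. The blind forecast that the transition state would be early holds: the transition state is early.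

For the atoms of one breaking bond, a charge of -0.05 e on C8 at the reactant end of the path stands beside a charge of -0.07 e on C8 at the transition state. Its nitrogen partner has a charge of -0.10 e on N5 at the reactant end of the path and a charge of -0.07 e on N5 at the transition state.

That leaves the energy of the step. The setting, unless another is named: electronic energy, M06-2X/def2-TZVP//B3LYP-D3(BJ)/def2-SVP, the gas phase, with a barrier measured from the reactant at its lowest located minimum. Between the two ends of the step, the calculation places a reaction energy of -42.7 kcal/mol at M06-2X/def2-TZVP//B3LYP-D3(BJ)/def2-SVP in the gas phase, in electronic energy, between the separate, relaxed molecules of the two sides. Next is the climb to the saddle point, taken over several functionals and basis sets. One set of structures, the saddle point and the minima on both sides as optimised at B3LYP-D3(BJ)/def2-SVP, gives a barrier in electronic energy above the reactant at its lowest located minimum in the gas phase of 7.8 kcal/mol at B3LYP-D3(BJ)/def2-SVP, 7.5 kcal/mol at B3LYP-D3(BJ)/6-31G(d), 11.3 kcal/mol at PBE0-D3(BJ)/def2-SVP, 10.1 kcal/mol at PBE0-D3(BJ)/def2-TZVP and 9.8 kcal/mol at M06-2X/def2-TZVP. The blind forecast of 22.0 kcal/mol for the barrier in electronic energy above the reactant at its lowest located minimum at M06-2X/def2-TZVP//B3LYP-D3(BJ)/def2-SVP in the gas phase came out 12.2 kcal/mol too high.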